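`Cl[C:2]([CH:8]=[CH2:3])=[CH2:9].c1csc([CH:4]=[O:1])c1`

Let us start with the bonds. C9-C4 forms and C3-O1 forms. Those are the two new links between the chlorodiene `[CH2:3]=[CH:8][C:2](=[CH2:9])Cl` and the thiophene aldehyde `[O:1]=[CH:4]c1cccs1`. Inside the diene, C9-C2 drops to a single bond and C8-C3 drops to a single bond, while C2-C8 rises to a double bond. In the aldehyde, C4-O1 drops to a single bond. With the labels on, the whole step is `Cl[C:2]([CH:8]=[CH2:3])=[CH2:9].c1csc([CH:4]=[O:1])c1>>Cl[C:2]1=[CH:8][CH2:3][O:1][C@H:4](c2cccs2)[CH2:9]1`.

We read the connectivity off the drawing. The chlorine stays on C2, and the thienyl group stays on C4. C4 ends up bonded to both O1 and C9, so the product `ClC1=CCO[C@H](c2cccs2)C1` carries the thienyl group next to the ring oxygen. At the saddle point the reacting atoms form a ring of six atoms, and the approach located is the endo one.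

Now we need energies, and that means a convention, which we write at the top of the board: the level is B3LYP-D3(BJ)/def2-SVP in the gas phase and the energies are given in electronic energy, unless something else is named; a barrier is counted from the separated molecules. The saddle point and the minima on both sides were optimised at that level, and each other level is a single point on those structures.

What is open? How high is the barrier at the geometry's own level? What do the other two levels give for it? Which part belongs to the dispersion term?

For the barriers, side by side, the barrier in electronic energy above the separated molecules in the gas phase, always with the saddle point and the minima on both sides as optimised at B3LYP-D3(BJ)/def2-SVP, comes to 19.8 kcal/mol at B3LYP-D3(BJ)/def2-SVP, 30.5 kcal/mol at B3LYP/def2-SVP and 22.9 kcal/mol at M06-2X/6-311+G(d,p).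

Next, the reaction energies, level by level. At the geometry's own level we have a reaction energy of -21.8 kcal/mol in electronic energy between the separate, relaxed molecules of the two sides at B3LYP-D3(BJ)/def2-SVP in the gas phase. With the dispersion term left out, the calculation gives a reaction energy of -13.4 kcal/mol in electronic energy between the separate, relaxed molecules of the two sides at B3LYP/def2-SVP//B3LYP-D3(BJ)/def2-SVP in the gas phase. The third level yields a reaction energy of -24.7 kcal/mol in electronic energy between the separate, relaxed molecules of the two sides at M06-2X/6-311+G(d,p)//B3LYP-D3(BJ)/def2-SVP in the gas phase.

Then we turn to the shifts in the barrier. On the dispersion term, at B3LYP-D3(BJ)/def2-SVP, in electronic energy, the D3(BJ) dispersion term lowers the barrier, counted from the separated molecules, by 10.6 kcal/mol. For the third level, set against B3LYP-D3(BJ)/def2-SVP, M06-2X/6-311+G(d,p)//B3LYP-D3(BJ)/def2-SVP raises the barrier, counted from the separated molecules, by 3.1 kcal/mol, both in electronic energy in the gas phase.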